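`CCOC(=O)[C@@H]1[C@@H](C)[C@@H:2]2[CH:6]=[CH:1][C@H:9]1[C:3](=O)[O:8]2`

What becomes of the bonds C9-C3 and C2-O8 in the step `CCOC(=O)[C@@H]1[C@@H](C)[C@@H:2]2[CH:6]=[CH:1][C@H:9]1[C:3](=O)[O:8]2>>O=[C:3]=[O:8].CCOC(=O)[C@@H]1[C@@H](C)[CH:2]=[CH:6][CH:1]=[CH:9]1`, and what molecules stand on each side? As drawn, from left to right, this step is a retro-Diels-Alder loss of carbon dioxide from the bicyclic adduct of a 2-pyrone and an alkene.

Two bonds break, C9-C3 and C2-O8, and no new bond joins atoms that were apart. The reactant, `CCOC(=O)[C@@H]1[C@@H](C)[C@@H:2]2[CH:6]=[CH:1][C@H:9]1[C:3](=O)[O:8]2`, is an ethyl ester that also holds a lactone. Its skeleton is a ring of six carbons, spanned by a lactone bridge of one carbonyl carbon and one oxygen. C2 and C9 are the bridgeheads, and each carries one hydrogen. O8 sits on C2 and C3 sits on C9, and C3 also bears the carbonyl oxygen. C6 and C1 make up the one ring double bond of the reactant, with C6 on C2 and C1 on C9. The ring carbon beside C2 carries a methyl group, the ring carbon beside C9 carries the ethyl ester group, and these two carbons are bonded to each other.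

C3 and O8 leave as one molecule, carbon dioxide, `O=[C:3]=[O:8]`, in which O8-C3 rises to a double bond. In the ring, C6-C2 rises to a double bond, C9-C1 rises to a double bond, and C1-C6 drops to a single bond. The other product, `CCOC(=O)[C@H]1[CH:9]=[CH:1][CH:6]=[CH:2][C@@H]1C`, is the ethyl ester of a methyl-bearing cyclohexadiene. C2 and C9 are stereocentres in the reactant and double-bond carbons in this diene.

Both levels are run on one set of geometries, from B3LYP-D3(BJ)/def2-SVP; the energies are electronic, in the gas phase; by reaction energy is meant the difference between the separate, relaxed molecules of the two sides. At B3LYP-D3(BJ)/def2-SVP this step's reaction energy is -1.9 kcal/mol; at B3LYP-D3(BJ)/def2-TZVP it is -8.6 kcal/mol, a shift of -6.7 kcal/mol. For this class (384 counted steps), shifts run from -7.5 kcal/mol to -6.2 kcal/mol in eight cases of ten, with a median of -6.7 kcal/mol; this step is among those counted and lies inside that span. With a further step of this class in hand, the reaction energy at B3LYP-D3(BJ)/def2-TZVP is estimated as the one at B3LYP-D3(BJ)/def2-SVP less 6.7 kcal/mol, with a margin of 0.8 kcal/mol, as far as that span reaches from the median; what the margin covers is the shift's spread among the counted steps, not the error of either level. Worked on this step, -1.9 kcal/mol less 6.7 kcal/mol makes -8.6 kcal/mol: the value at B3LYP-D3(BJ)/def2-TZVP, to the tenth.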